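Two molecules meet here: dimethyl sulfide, a sulfur atom between two methyl groups, and peracetic acid, an acetyl group carrying a hydroperoxide end. The products as drawn are dimethyl sulfoxide and acetic acid.

`C[S:4]C.C[C:1](=[O:5])[O:9][OH:2]>>C[S:4](C)=[O:2].C[C:1]([OH:5])=[O:9]`

S4-O2 forms and H2-O5 forms, while O2-H2 breaks and O2-O9 breaks. In the calculation each end of the path is one complex in which the molecules lie side by side.

Atom by atom, the IAO charge, at B3LYP-D3(BJ)/def2-SVP, in e at the reactant end of the path, then at the transition state, then at the product end: S4 0.12, 0.46, 1.07; O2 -0.34, -0.47, -0.85; H2 0.34, 0.34, 0.34; O9 -0.16, -0.36, -0.52; C1 0.51, 0.52, 0.53; O5 -0.45, -0.52, -0.48. O9 is the inner oxygen of the peroxide, the one bonded to the acyl carbon C1, and on the way to the transition state O9 has become more negative by 0.20 e: the largest such shift among the named atoms. S4 is the sulfide sulfur with a methyl group on each side, and among the named atoms S4 has become more positive by 0.34 e on the way to the transition state, more than any other. Of the whole shift in charge on the named atoms the larger part lies after the transition state.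

Once more in the order reactant end of the path, transition state, product end, the bonds that change have these Wiberg orders (IAO basis, at B3LYP-D3(BJ)/def2-SVP): S4-O2 0.03, 0.47, 1.11; H2-O5 0.04, 0.15, 0.67; O2-H2 0.75, 0.71, 0.18; O2-O9 0.97, 0.48, 0.00; O9-C1 1.10, 1.33, 1.70; C1-O5 1.76, 1.58, 1.19. O2 is the outer peroxide oxygen, held between O9 and the hydrogen H2 in the peracid, and the computed orders show that at the transition state O2-O9, which breaks, has gone through 50% of its change in bond order, the most among the bonds that form or break, and O2-H2, which breaks, through 7%, the least. For the inner peroxide oxygen, which ends up as the carbonyl oxygen of acetic acid in the drawing, the count runs like this: added up over the changing bonds that end at one atom, the Wiberg orders at the reactant end of the path, at the transition state and at the product end come to: O9 (O2-O9 and O9-C1): 2.07, 1.81, 1.70, at the transition state neither lowest nor highest by as much as 0.10.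

For the oxygen transfer from the peracid to the sulfur, the calculation finds a barrier in electronic energy above the separated molecules at ωB97M-V/def2-TZVP//B3LYP-D3(BJ)/def2-SVP in the gas phase that comes to 14.8 kcal/mol.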